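Two dienes are set against one dienophile, `[CH2:3]=[CH:1]C(N)=O`, and they differ in a single group. The trifluoromethyl member has the diene `[CH2:8]=[CH:7]/[CH:9]=[CH:4]/C(F)(F)F`, the acetoxy member the diene `[CH2:8]=[CH:7]/[CH:9]=[CH:4]/OC(C)=O`. In each, the group stands on C4, a terminal carbon of the diene and an atom that gains a bond in the reaction. C4-C3 forms there, and C8-C1 forms at the other end of the diene. C8 is a bare methylene end. C3 is the methylene end of the dienophile, and C1 carries the amide group. In the product, C4, C9, C7, C8, C1 and C3 make up a six-membered ring, with C3 lying between the two substituted carbons.

From the structures one would expect the amide group to pull density out of the double bond of the dienophile. The forecaster reasoned that the barrier would then fall as the diene is made electron-rich. It reasoned that the acetoxy oxygen on C4 would push density into the diene. It thought that the trifluoromethyl group would drain density from the diene and weaken the stabilizing interaction in the transition state. The forecaster judged that the bond pairing drawn here would spend part of the acetoxy advantage, but it expected the activation by the oxygen to outweigh that penalty. The forecaster concluded that the acetoxy member would have the lower barrier, and it guessed a size for the margin.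

Energies are given in electronic energy at ωB97M-V/def2-TZVP//B3LYP-D3(BJ)/def2-SVP in the gas phase, unless something else is named, and a barrier is counted from the separated molecules. On the order of the two members, the blind forecast that the acetoxy member would have the lower barrier does not hold: the barrier in electronic energy above the separated molecules at ωB97M-V/def2-TZVP//B3LYP-D3(BJ)/def2-SVP in the gas phase for the trifluoromethyl member, 16.8 kcal/mol, is lower than that for the acetoxy member, 19.0 kcal/mol. The blind forecast of 2.0 kcal/mol for the gap by which the acetoxy member would lie below the other, both barriers taken in electronic energy above the separated molecules at ωB97M-V/def2-TZVP//B3LYP-D3(BJ)/def2-SVP in the gas phase, came out 4.2 kcal/mol too large. In the calculation, the barrier in electronic energy above the separated molecules at ωB97M-V/def2-TZVP//B3LYP-D3(BJ)/def2-SVP in the gas phase of the acetoxy member lies 2.2 kcal/mol above that of the trifluoromethyl member.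

The two transition states can now be read bond by bond. By bond order is meant the Wiberg bond order in the IAO basis, by charge the IAO charge, at B3LYP-D3(BJ)/def2-SVP. Each belongs to the exo path, with the amide carbonyl group s-cis to the double bond of the dienophile and the reacting atoms in a ring of six. C4-C3 is the bond to ask about at the carbon of the group, and C8-C1 is its partner at the bare end. For these two bonds, C8-C1 at the transition state of the trifluoromethyl member, 2.38 Å, is longer than C4-C3, 2.16 Å, while C4-C3 at the transition state of the acetoxy member, 2.14 Å, is shorter than C8-C1, 2.36 Å. The two members are about the same in the C8-C1 distance, the C4-C3 distance, the charge on C8, the charge on C1 and the charge on C3, all at the transition state. The transition state is early in both members. The carbon that carries the changed group remains to be looked at: the charge on C4 at the transition state of the acetoxy member, 0.07 e, is more positive than that at the transition state of the trifluoromethyl member, -0.17 e.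

The step ends in the rings drawn as `NC(=O)[C@H]1CC=C[C@H](C(F)(F)F)C1` and `CC(=O)O[C@@H]1C=CC[C@@H](C(N)=O)C1`, and there the reaction energy in electronic energy between the separate, relaxed molecules of the two sides at ωB97M-V/def2-TZVP//B3LYP-D3(BJ)/def2-SVP in the gas phase for the trifluoromethyl member, -49.1 kcal/mol, and that for the acetoxy member, -48.3 kcal/mol, are about the same. The same pair of barriers can also be taken at the level of the geometries: the barrier in electronic energy above the separated molecules at B3LYP-D3(BJ)/def2-SVP in the gas phase for the acetoxy member, 12.7 kcal/mol, is higher than that for the trifluoromethyl member, 9.9 kcal/mol.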